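`C[OH:7].[H]/N=C(\N)[N:1]=[O:2]`

The ring to watch has four atoms at the saddle point, N1, O2, H7 and O7, and it belongs to this reaction: `C[OH:7].[H]/N=C(\N)[N:1]=[O:2]>>[H]/N=C(\N)[N:1]([OH:2])[O:7]C`. What do you see on the left? Methanol brings O7 with H7 attached, and its partner carries N1 double-bonded to O2. Where does H7 end up? On O2, and O7 is now attached to N1, with its methyl group still in place. Two bonds form, N1-O7 and O2-H7. O7-H7 breaks, and N1-O2 drops to a single bond.

The saddle point and the minima on both sides were optimised at B3LYP-D3(BJ)/def2-SVP in the gas phase. Every other level here is a single point on those geometries. Two questions are open. How high is the barrier at the geometry's own level, and what does each of the other levels give?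

For the numbers, energies are given in electronic energy at B3LYP-D3(BJ)/def2-SVP in the gas phase, unless something else is named, and a barrier is counted from the separated molecules. The optimised saddle point has a barrier in electronic energy above the separated molecules at B3LYP-D3(BJ)/def2-SVP in the gas phase that comes to 38.9 kcal/mol.

What about the next level, whose name carries the same basis set? A single point there gives a barrier in electronic energy above the separated molecules at B3LYP/def2-SVP//B3LYP-D3(BJ)/def2-SVP in the gas phase that comes to 43.0 kcal/mol. And the level with another name and another basis set? Its single point brings a barrier in electronic energy above the separated molecules at M06-2X/def2-TZVP//B3LYP-D3(BJ)/def2-SVP in the gas phase that comes to 47.4 kcal/mol.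

Now set each of these against the geometry's own level. How far apart do the numbers lie? Take the levels in the same order. In electronic energy in the gas phase, the change from B3LYP-D3(BJ)/def2-SVP to B3LYP/def2-SVP//B3LYP-D3(BJ)/def2-SVP raises the barrier, counted from the separated molecules, by 4.1 kcal/mol. Turn then to the other single point: in electronic energy in the gas phase, the change from B3LYP-D3(BJ)/def2-SVP to M06-2X/def2-TZVP//B3LYP-D3(BJ)/def2-SVP raises the barrier, counted from the separated molecules, by 8.6 kcal/mol.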